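Exam question: which bonds have to be made and which broken in the step `C[C:9](=[O:4])[C:7](C(F)(F)F)=[C:1]=[O:2].C[C:5](C(F)(F)F)=[O:3]>>C[C:9]1=[C:7](C(F)(F)F)[C:1](=[O:2])[O:3][C@:5](C)(C(F)(F)F)[O:4]1`?

As drawn, from left to right, this step is a [4+2] cycloaddition of an alpha-oxoketene with a carbonyl compound to a 1,3-dioxin-4-one.

Two bonds have to be made, O4-C5 and C1-O3, and no pair of atoms bonded on the left is parted altogether on the right. Each new bond runs from an oxygen atom of one partner to a carbon atom of the other, and the two partners are joined at both places. The reactant `C[C:9](=[O:4])[C:7](=[C:1]=[O:2])C(F)(F)F` is the alpha-oxoketene: C1 is the ketene carbon, doubly bonded to C7 and to O2, and C9 is a carbonyl carbon, doubly bonded to O4 and singly bonded to C7. C7 carries a trifluoromethyl group and C9 a methyl group. The partner `C[C:5](=[O:3])C(F)(F)F` is a ketone, with O3 as its carbonyl oxygen and C5 as its carbonyl carbon, which carries one methyl group and one trifluoromethyl group. C5-O3 drops to a single bond. O4-C9 drops to a single bond. C7-C1 drops to a single bond. C9-C7 rises to a double bond. The product `C[C:9]1=[C:7](C(F)(F)F)[C:1](=[O:2])[O:3][C@:5](C)(C(F)(F)F)[O:4]1` is one molecule with a six-membered ring of C9, C7, C1, O3, C5 and O4. In that ring C5 bears two ring oxygens, O3 and O4, along with its methyl and trifluoromethyl groups, and it is a stereocentre, drawn in one configuration.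

The two reaction energies told here are taken between the separate, relaxed molecules of the two sides, as the product side's energy less the reactant side's; the geometries, the harmonic frequencies and the energies all come from one level, B3LYP-D3(BJ)/def2-SVP in the gas phase; in this class two molecules become one. A correction of +4.2 kcal/mol leads from this step's reaction energy of -31.5 kcal/mol in electronic energy to -27.3 kcal/mol with zero-point energy. Every vibration keeps some energy even at absolute zero, its zero-point energy; where two molecules join, part of their translation and rotation turns into new vibrations, which add to the product side's zero-point energy. Whatever the class, over 22,029 computed steps in which two molecules become one, the largest with 28 non-hydrogen atoms, the median of the corrections is +4.5 kcal/mol and four in five fall between +3.4 kcal/mol and +5.6 kcal/mol; without a class to go by, the estimate is the electronic reaction energy plus 4.5 kcal/mol, give or take 1.1 kcal/mol. That margin comes from the classes counted, most of them cycloadditions, and holds less often outside them. Narrowed to this class (473 counted steps) the median correction is +5.1 kcal/mol and four in five fall between +4.4 kcal/mol and +6.4 kcal/mol; this step lies under that range. On a further step of the class the estimate of the reaction energy with zero-point energy is its electronic reaction energy plus 5.1 kcal/mol, give or take 1.3 kcal/mol (how far that range reaches from its median); the margins told here describe the correction's spread, not the reaction energy's accuracy. Here the rule by the count of molecules yields -27.0 kcal/mol and the calculation -27.3 kcal/mol: a gap of 0.3 kcal/mol, inside that rule's margin of 1.1 kcal/mol. With the class's median instead, -31.5 kcal/mol plus 5.1 kcal/mol makes -26.4 kcal/mol, 0.9 kcal/mol away from the computed -27.3 kcal/mol, inside the class's margin of 1.3 kcal/mol; on this step the rule by the count of molecules is the closer of the two; a step beyond the end of the class's range that lies nearer the median can still lie inside the class's margin, which is that range's longer side.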